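Draw the two partners and look at what sits on the reacting atoms. The dipole `c1ccc([C:3]#[N+:5][S-:6])cc1` has a phenyl group on C3, the carbon that will take a new bond, and S6 at the other end, joined through N5. The alkene partner comes in two forms. In the cyclopropyl member it is `C1CC1[CH:7]=[CH2:2]`, with the cyclopropyl ring on C7 and only hydrogens on C2. In the allyl member it is `C=CC[CH:7]=[CH2:2]`, with the allyl chain on C7 and C2 again a bare methylene end. The reaction as drawn for the cyclopropyl member is `c1ccc([C:3]#[N+:5][S-:6])cc1.C1CC1[CH:7]=[CH2:2]>>c1ccc([C:3]2=[N:5][S:6][CH2:2][C@H:7]2C2CC2)cc1`. C3-C7 forms and S6-C2 forms, so a ring closes, C3-N5 drops from a triple to a double bond and C7-C2 drops to a single bond. The allyl member makes the same two bonds. The one change sits directly on C7, an atom that gains a bond, and the phenyl-bearing C3 is the partner at that new bond.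

From the structures alone, the forecaster reasoned that a cyclopropyl ring should feed electrons into the alkene better than an allyl chain would. The forecaster argued that this conjugation would be lost as C7 turned tetrahedral. The branched ring should also press against the phenyl-bearing C3 as C3-C7 formed, and the unbranched allyl chain could rotate away. The forecaster concluded that these penalties would outweigh the donor gain. It expected the allyl member to have the lower barrier and guessed a definite size for the gap.

The level is ωB97M-V/def2-TZVP//B3LYP-D3(BJ)/def2-SVP in the gas phase, the energies are given in electronic energy and a barrier is counted from the separated molecules, unless something else is named. The blind forecast that the allyl member would have the lower barrier holds: the barrier in electronic energy above the separated molecules at ωB97M-V/def2-TZVP//B3LYP-D3(BJ)/def2-SVP in the gas phase for the allyl member, 9.4 kcal/mol, is lower than that for the cyclopropyl member, 10.8 kcal/mol. Concerning the size of the gap, the blind forecast of 1.5 kcal/mol for the gap by which the allyl member would lie below the other, both barriers taken in electronic energy above the separated molecules at ωB97M-V/def2-TZVP//B3LYP-D3(BJ)/def2-SVP in the gas phase, came out 0.1 kcal/mol too large, which counts as a hit. In the calculation, with the group on C7 as the one change, the barrier in electronic energy above the separated molecules at ωB97M-V/def2-TZVP//B3LYP-D3(BJ)/def2-SVP in the gas phase of the allyl member lies 1.4 kcal/mol below that of the cyclopropyl member.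

Now to the transition states, where by bond order is meant the Wiberg bond order in the IAO basis, at B3LYP-D3(BJ)/def2-SVP. The group stands on C7, one end of C3-C7, and the bond to ask about then is S6-C2, which closes the ring. C3-C7 and S6-C2 are about equally far along at the transition state of the cyclopropyl member. Turning to the allyl chain on C7, at the transition state of the allyl member, C3-C7 and S6-C2 are about equally far along. Along the path, the transition state is early in both members. Set side by side, the two members are about the same in the mean share of their change in bond order that the two forming bonds have made, the share of its change in bond order that C3-C7 has made, the share of its change in bond order that S6-C2 has made and the synchronicity, all at the transition state.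

The step ends at the products `c1ccc(C2=NSC[C@H]2C2CC2)cc1` and `C=CC[C@@H]1CSN=C1c1ccccc1`. For these two end points, the reaction energy in electronic energy between the separate, relaxed molecules of the two sides at ωB97M-V/def2-TZVP//B3LYP-D3(BJ)/def2-SVP in the gas phase for the allyl member, -52.8 kcal/mol, is lower than that for the cyclopropyl member, -50.6 kcal/mol. To close, the barrier in electronic energy above the separated molecules at B3LYP-D3(BJ)/def2-SVP in the gas phase for the cyclopropyl member, 7.0 kcal/mol, is higher than that for the allyl member, 4.9 kcal/mol.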